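The forecaster could see the two drawn structures, the list of bonds that change, and the method to be used. It could see no energy, no distance and no bond order.

The starting material is the open-chain diene `C/[CH:6]=[C:8](O)\[C:2](C)=[CH:5]/N`. Its four-carbon chain runs C5, C2, C8, C6. C5 carries the amino group, C2 a methyl group, C8 the hydroxyl group and C6 a methyl group. In the product `C[C:2]1=[C:8](O)[C@@H:6](C)[C@@H:5]1N` the two chain ends are joined, so a ring of four carbon atoms has closed. The C5-C6 bond forms. C2-C5 drops to a single bond, C8-C6 drops to a single bond, and C8-C2 rises to a double bond. No atom leaves and no group migrates.

From the structures alone one would expect the closure to cost energy. The forecaster reasoned that the reverse reaction, the opening of the four-membered ring, is the easy direction and has a barrier of its own. It reasoned that the forward barrier should be that reverse barrier with the energy cost of closure on top. The forecaster thought that the amino and hydroxyl groups would steady the open form somewhat, and that the methyl groups would make the ring no more attractive. The forecaster concluded that the substituents would shift its estimate only slightly. The forecaster argued that a closure costing this much energy should have a late transition state. It expected the chain ends to have turned toward the ring shape already, and it therefore guessed a short C5-C6 gap at that point.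

Now to the geometry of the saddle point. For the words used next, by bond order is meant the Wiberg bond order in the IAO basis, by charge the IAO charge, at B3LYP-D3(BJ)/def2-SVP. The calculation gives a C5-C6 distance of 2.33 Å at the transition state and a bond order of 0.45 for C5-C6. Along the chain it gives a bond order of 1.22 for C2-C5, a bond order of 1.48 for C8-C2 and a bond order of 1.28 for C8-C6. In the finished ring the calculation gives a C5-C6 distance of 1.59 Å at the product end of the path. On the progress of the new bond, C5-C6 has made 46% of its change in bond order at the transition state, and the path has a single stage.

The next question is how high the climb is. On the convention, barriers are counted from the minimum at the reactant end of the path; unless something else is named they are given in electronic energy, in the gas phase, at ωB97M-V/def2-TZVP//B3LYP-D3(BJ)/def2-SVP. The calculation gives a 52.1 kcal/mol barrier in electronic energy above the minimum at the reactant end of the path at ωB97M-V/def2-TZVP//B3LYP-D3(BJ)/def2-SVP in the gas phase. For the step as a whole it gives a reaction energy of 7.5 kcal/mol in electronic energy between the minima at the two ends of the path at ωB97M-V/def2-TZVP//B3LYP-D3(BJ)/def2-SVP in the gas phase.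

That leaves the verdicts, one guess at a time. On the height, the blind forecast of 42.0 kcal/mol for the barrier in electronic energy above the minimum at the reactant end of the path at ωB97M-V/def2-TZVP//B3LYP-D3(BJ)/def2-SVP in the gas phase came out 10.1 kcal/mol too low. On the gap between the chain ends, the blind forecast of 2.15 Å for C5-C6 at the transition state came out 0.18 Å too short. On the place of the saddle point along the path, the blind forecast that the transition state would be late does not hold: the transition state is central.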